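`C=[C:8]1[O:2][C:1](=O)[C@:9]1(C)c1ccoc1>>C=[C:8]=[O:2].C[C:9](c1ccoc1)=[C:1]=O`

`C=[C:8]1[O:2][C:1](=O)[C@:9]1(C)c1ccccn1>>C=[C:8]=[O:2].C[C:9](c1ccccn1)=[C:1]=O`

Each of the two reactions drawn here, read from left to right, is a [2+2] cycloreversion of a 4-alkylidene beta-lactone to two ketenes.

The single change between the two structures is the ring on C9: the 3-furyl member carries a furan ring joined through the carbon one atom removed from its oxygen, and the 2-pyridyl member carries a pyridine ring joined through the carbon next to its nitrogen. Each reactant is built on a four-membered lactone ring. Around that ring run C8, O2, C1 and C9, in this order, with a methylene end on C8 by a double bond and a carbonyl oxygen on C1. C9 bears a methyl group beside the varied ring. In both members two bonds of the ring break, C9-C8 and C1-O2, and no new bond forms. C9-C1 and O2-C8 each rise to a double bond. The varied group thus sits directly on C9, an atom that loses a bond. One product, holding C8 and O2, is the unsubstituted ketene, and it is identical for both members. The other product, holding C9 and C1, is a ketene with the methyl group on C9 and, on the same atom, the 3-furyl or the 2-pyridyl group.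

A gap is called only where it is larger than 1.0 kcal/mol; for either member a barrier is the height above the reactant at its lowest located minimum; no structure is optimised anew for either level: the geometries are those of B3LYP-D3(BJ)/def2-SVP; the numbers compared are electronic energies in the gas phase.

At M06-2X/def2-TZVP, the 3-furyl member has a barrier of 47.8 kcal/mol and the 2-pyridyl member one of 49.1 kcal/mol; between the two lies a gap of 1.3 kcal/mol, the 3-furyl member being the lower.

The 3-furyl member comes to a barrier of 49.0 kcal/mol at ωB97M-V/def2-TZVP, the 2-pyridyl member to one of 50.2 kcal/mol: the two lie 1.2 kcal/mol apart, and the 3-furyl member has the lower barrier.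

Between M06-2X/def2-TZVP and ωB97M-V/def2-TZVP the two barriers move by +1.2 kcal/mol (the 3-furyl member) and +1.1 kcal/mol (the 2-pyridyl member); taken as the 2-pyridyl member's barrier less the 3-furyl member's, the gap is +1.3 kcal/mol at M06-2X/def2-TZVP and +1.2 kcal/mol at ωB97M-V/def2-TZVP, a move of 0.1 kcal/mol.

Across 39 counted pairs of 40 reactions in this class, 0.5 kcal/mol is the median size of a barrier's move and 0.2 kcal/mol that of a gap's; eight of ten gaps move by 0.4 kcal/mol or less; where the gap is called at M06-2X/def2-TZVP, in 26 pairs, the order holds at ωB97M-V/def2-TZVP in 23, turns in none and is too close to call in 3; this pair is among those counted.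

With a further pair of the class in view, the gap at M06-2X/def2-TZVP stands for the gap at ωB97M-V/def2-TZVP, give or take 0.4 kcal/mol in eight cases of ten; a single barrier is another matter: its median move, 0.5 kcal/mol, is at least twice the gap's, 0.2 kcal/mol; how true either level is lies outside these numbers.

This pair's own move of the gap, 0.1 kcal/mol, lies within the 0.4 kcal/mol that covers eight cases of ten; the order of the two holds, with the 3-furyl member the lower at M06-2X/def2-TZVP as at ωB97M-V/def2-TZVP.

How often such an estimate holds was counted on some computed cases of the class; for further cases it may hold less often.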